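`C[CH:5]=[C:8]=O.FC(F)C[CH:2]=[O:1]>>C[C@@H:5]1[C:8](=O)[O:1][C@@H:2]1CC(F)F`

`O=[C:8]=[CH:5]F.FC(F)C[CH:2]=[O:1]>>O=[C:8]1[C@@H:5](F)[C@@H:2](CC(F)F)[O:1]1`

The two reactions drawn here belong to one class: read from left to right, each is a [2+2] cycloaddition of a ketene with a carbonyl compound to a beta-lactone.

The methyl member and the fluoro member share one carbonyl partner, the aldehyde `[O:1]=[CH:2]CC(F)F`. Its carbonyl group consists of C2 and O1, and C2 also carries a hydrogen and a methylene group, which leads on to a carbon bearing two fluorine atoms. The ketene partner has the same core in both members: C8 is the central carbon, doubly bonded to its own oxygen and to C5, and C5 is the end carbon, which bears one hydrogen. Two bonds form, C5-C2 and C8-O1. C5-C8 drops to a single bond, and C2-O1 drops to a single bond. The one group that is changed sits directly on C5, an atom that gains a bond: the methyl member has a methyl group there, and the fluoro member has a fluorine atom. The difluorinated chain stands further off, on C2, and is identical in both members. Each product is a four-membered ring with one oxygen atom in it. The ring runs O1, C2, C5, C8, and C8 keeps its oxygen as a carbonyl group outside the ring. C5 carries the methyl group in the methyl member's product and the fluorine atom in the fluoro member's product.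

Either member's barrier starts from the separated molecules; the kind of energy and the medium stay the same throughout: electronic energy, in the gas phase; gaps of 1.0 kcal/mol or less are left uncalled; the geometries come from B3LYP-D3(BJ)/def2-SVP for both levels. At B3LYP-D3(BJ)/def2-SVP the barrier is 18.9 kcal/mol for the methyl member and 8.1 kcal/mol for the fluoro member; the fluoro member's is the lower by 10.8 kcal/mol. At ωB97M-V/def2-TZVP the calculation gives 23.0 kcal/mol for the methyl member and 11.9 kcal/mol for the fluoro member; the gap is 11.1 kcal/mol, and the lower barrier is the fluoro member's. The barriers move by +4.1 kcal/mol for the methyl member and by +3.8 kcal/mol for the fluoro member between B3LYP-D3(BJ)/def2-SVP and ωB97M-V/def2-TZVP; the gap between the two, counted as the fluoro member's barrier less the methyl member's, changes from -10.8 kcal/mol to -11.1 kcal/mol, by 0.3 kcal/mol. With 461 pairs of 357 reactions of this class counted, a single barrier moves by a median of 4.7 kcal/mol, the gap of a pair by a median of 0.7 kcal/mol, signs left aside; eight of ten gaps keep within 1.5 kcal/mol; the order that is called at B3LYP-D3(BJ)/def2-SVP, in 338 pairs, stands at ωB97M-V/def2-TZVP in 306, is turned round in 4 and is too close to call in 28; the count holds this pair too. As for a further pair of this class, the estimate of the gap at ωB97M-V/def2-TZVP is the gap at B3LYP-D3(BJ)/def2-SVP, to within 1.5 kcal/mol in eight cases of ten; a barrier by itself moves by 4.7 kcal/mol in the median, at least twice as far as a gap (0.7 kcal/mol); none of these numbers says how accurate either level is. Here the gap moves by 0.3 kcal/mol and so lies within the 1.5 kcal/mol that eight of ten keep; and the order stands: the lower barrier is the fluoro member's at B3LYP-D3(BJ)/def2-SVP and at ωB97M-V/def2-TZVP.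

How often such an estimate holds was counted on some computed cases of the class; for further cases it may hold less often.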